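`C/C=[C:4](\O)[NH:5][C-:6]=[NH2+:9]`

Two bonds carry the step: C4-C6 forms and C4-N5 breaks. The reaction is `C/C=[C:4](\O)[NH:5][C-:6]=[NH2+:9]>>[H]/[N:5]=[C:6](\[C:4](O)=C\C)[NH2:9]`.

What do the drawn structures say of the starting point? In the reactant `C/C=[C:4](\O)[NH:5][C-:6]=[NH2+:9]`, C4 bears the hydroxyl group and is bonded to N5, and N5 is bonded to C6. C6 carries the formal negative charge, and its other neighbour N9 carries the formal positive charge.

What is the result? In the product `[H]/[N:5]=[C:6](\[C:4](O)=C\C)[NH2:9]`, C4 is bonded to C6 and N5 has let go of C4. The carbon group has moved from N5 to the neighbouring atom C6. C6-N5 rises to a double bond and C6-N9 drops to a single bond, and both formal charges are gone.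

Which atoms meet at the saddle point? C4, N5 and C6 form a three-membered ring of reacting atoms there. N9 stands outside that ring, and with it the bond C6-N9.

Where do the geometries come from, and how are the energies counted? For this step, barriers are counted from the minimum at the reactant end of the path; unless something else is named they are given in electronic energy, in the gas phase, at B3LYP-D3(BJ)/def2-SVP. The saddle point and the minima on both sides were optimised there; every other level is a single point on those geometries.

How high is the barrier at each of the levels? The answer comes level by level: on the geometries optimised at B3LYP-D3(BJ)/def2-SVP, the saddle point's and those of the minima on both sides, the barrier in electronic energy above the minimum at the reactant end of the path in the gas phase comes to 51.3 kcal/mol at B3LYP-D3(BJ)/def2-SVP, 50.9 kcal/mol at B3LYP/def2-SVP, 52.0 kcal/mol at M06-2X/def2-TZVP and 53.6 kcal/mol at ωB97M-V/def2-TZVP.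

What is the reaction energy at the geometry's own level? The computed value is a reaction energy in electronic energy between the minima at the two ends of the path at B3LYP-D3(BJ)/def2-SVP in the gas phase that comes to -29.3 kcal/mol. The same functional with the dispersion term left out yields a reaction energy in electronic energy between the minima at the two ends of the path at B3LYP/def2-SVP//B3LYP-D3(BJ)/def2-SVP in the gas phase that comes to -29.2 kcal/mol. Next stands a reaction energy in electronic energy between the minima at the two ends of the path at M06-2X/def2-TZVP//B3LYP-D3(BJ)/def2-SVP in the gas phase that comes to -29.2 kcal/mol. The fourth level has a reaction energy in electronic energy between the minima at the two ends of the path at ωB97M-V/def2-TZVP//B3LYP-D3(BJ)/def2-SVP in the gas phase that comes to -28.9 kcal/mol.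

What does the dispersion term do to the barrier? Here, at B3LYP-D3(BJ)/def2-SVP, in electronic energy, the D3(BJ) dispersion term moves the barrier, counted from the minimum at the reactant end of the path, by 0.5 kcal/mol, which counts as about the same.

How does the barrier differ at the two remaining levels from that at the geometry's own level? For one of them, in electronic energy in the gas phase, the change from B3LYP-D3(BJ)/def2-SVP to M06-2X/def2-TZVP//B3LYP-D3(BJ)/def2-SVP moves the barrier, counted from the minimum at the reactant end of the path, by 0.6 kcal/mol, which counts as about the same. For the other, in electronic energy in the gas phase, the change from B3LYP-D3(BJ)/def2-SVP to ωB97M-V/def2-TZVP//B3LYP-D3(BJ)/def2-SVP raises the barrier, counted from the minimum at the reactant end of the path, by 2.3 kcal/mol.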